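The forecaster could see the drawn molecules, the bonds that change and the question put to it; it could see no number from the calculation. The step as drawn: `N(S(=O)(c1ccc(NC(=O)c2ccc(Br)cc2C)cc1)=O)[c:3]1[cH:5][cH:7]ccc1.[CH3:9]>>c1(ccc(S(N[C:3]2=CC=C[CH:7][C@H:5]2[CH3:9])(=O)=O)cc1)NC(=O)c1ccc(cc1C)Br`. The drawing shows an addition of a small carbon radical to a ring carbon of a six-membered aromatic ring.

Take the structures from one end to the other. The substrate has a bromine-bearing aryl ring joined to an amide, and the amide nitrogen sits on a second benzene ring. That ring carries the sulfonyl group, whose nitrogen is bonded to C3 of a third ring. C5 is a ring carbon bonded to C3, and C7 is the ring carbon on the other side of C5. The methyl radical brings C9, and C5-C9 is the new bond. In the drawn product, C5 carries C9 and one hydrogen. C3-C5 and C5-C7 each drop to a single bond, and the unpaired electron is drawn on C7.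

The forecaster reasoned that the ring would give up its benzene character but gain a delocalised radical. It judged the addition to be exothermic. It expected an early transition state. The new bond should remain long there, with the ring only slightly puckered at C5. The forecaster argued that the nitrogen lone pair and the sulfonyl group would pull against each other. Polar effects should largely cancel. Spin reaching towards the nitrogen should bring the barrier down a little, and the distant bromoaryl amide should have almost no influence. The forecaster reasoned that two species becoming one would pay an entropy penalty, and that this penalty should make up the greater part of the free energy barrier.

Now the calculation. Counting starts at the isolated molecules, in gas-phase free energy (Grimme's treatment of low modes, 298 K, 1 atm). Both energies and geometries are those of OrbMol v2, which is a neural network potential.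

The step comes with a -4.5 kcal/mol reaction energy between the separate, relaxed molecules of both sides. For the climb, the calculation shows a barrier of 18.6 kcal/mol. The blind forecast of 17.0 kcal/mol for the barrier lies 1.6 kcal/mol under the calculated value. The path was followed from a single initial conformer.

Now the ring around C5. The optimised structures have C3-C5 of length 1.39 Å at the start of the path, C3-C5 at 1.42 Å at the transition state and C3-C5 at 1.50 Å in the path's last minimum. The other ring bond at C5 shows C5-C7 measuring 1.39 Å at the path's start, C5-C7 at 1.41 Å at the transition state and C5-C7 at 1.50 Å at the path's product end.

For the new bond there is C5-C9 at 1.54 Å in the path's last minimum and C5-C9 at 2.18 Å in the transition state. The guess of 2.30 Å for C5-C9 is 0.12 Å longer than the calculated value. The potential was trained to match ωB97M-V with def2-TZVPD. The energy of the separated reactants was raised by four tenths of a kcal/mol, a shift fitted to DFT on related steps.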